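`O=[N+]([O-])c1cccc([N+:3](=[CH2:2])[CH-:7]/[CH:9]=[CH:10]\[CH3:6])c1`

The bonds to settle are H6-C6 and H6-C2, and the drawing names their fate: `O=[N+]([O-])c1cccc([N+:3](=[CH2:2])[CH-:7]/[CH:9]=[CH:10]\[CH3:6])c1>>O=[N+]([O-])c1cccc([N:3]([CH3:2])/[CH:7]=[CH:9]\[CH:10]=[CH2:6])c1`. H6-C6 breaks and H6-C2 forms. As drawn, from left to right, this step is a [1,6] shift of hydrogen from a methyl group, cis to the dipole on the far carbon of the vinyl group, to the methylene end of a vinyl azomethine ylide, giving an N-methyl-1-aminodiene.

What else has to change? C2 and C6 are the two ends of a chain that runs C2, N3, C7, C9, C10, C6. N3 carries the formal positive charge and the aromatic ring with its nitro group, and C7 carries the formal negative charge. In the product, N3-C2 drops to a single bond and C10-C9 drops to a single bond, while C9-C7 and C6-C10 each rise to a double bond.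

A sceptic asks for distances before anything else: how far is H6 from C6 and from C2 at the saddle point? The optimised structure has 1.58 Å for H6-C2 and 1.24 Å for H6-C6 at the transition state. For scale, the ends of the path have H6-C6 measuring 1.12 Å at the reactant end of the path and H6-C2 measuring 1.10 Å at the product end of the path.

Lengths are one measure and bond orders another, and the charges are IAO charges and the bond orders are of Wiberg's kind, in the IAO basis, at B3LYP-D3(BJ)/def2-SVP. How far has each bond come? H6-C6 has covered 29% of the way to its product bond order at the transition state, and H6-C2 has covered 27% of the way to its product bond order. Which of the two has come further? At the transition state, H6-C6 and H6-C2 are about equally far along. Where does that place the saddle point between reactant and product? On average the two forming and breaking bonds stand at 28% of their change in bond order at the transition state, and this is an early transition state.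

What about the chain? The saddle point has C6-C10 with a bond order of 1.25 at the transition state and C9-C7 with a bond order of 1.40. The remaining pair has C10-C9 with a bond order of 1.50 and N3-C2 with a bond order of 1.23. Does the path break into parts? Along the path the bonds change in one stage.

Does the travelling atom carry charge with it? The calculation has 0.13 e on H6 at the reactant end of the path and 0.14 e on H6 at the transition state.

That leaves the energies: how high is the climb, and where does the step end? Unless something else is named, an energy here is a free energy (low modes after Grimme, 1 M) at ωB97M-V/def2-TZVP on geometries from B3LYP-D3(BJ)/def2-SVP in the gas phase and a barrier is counted from the minimum at the reactant end of the path. The climb is a 4.2 kcal/mol barrier at ωB97M-V/def2-TZVP//B3LYP-D3(BJ)/def2-SVP in the gas phase, in free energy (low modes after Grimme, 1 M), above the minimum at the reactant end of the path. The step ends with a reaction energy of -30.4 kcal/mol at ωB97M-V/def2-TZVP//B3LYP-D3(BJ)/def2-SVP in the gas phase, in free energy (low modes after Grimme, 1 M), between the minima at the two ends of the path.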